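In the step `C/[N:3]=[N+:7](\C)[N-:8]C(=O)C(F)(F)F.COC[C:4]#[CH:9]>>COC[C:4]1=[CH:9][N:8](C(=O)C(F)(F)F)[N:7](C)[N:3]1C`, the left-hand molecule is a chain of three nitrogens, N3, N7 and N8. N3 carries a methyl group. N7 carries a methyl group too, along with the formal positive charge. N8 carries the formal negative charge and a trifluoroacetyl group, bound through its carbonyl carbon. In the other molecule, a triple bond joins C4 and C9. C4 carries a methoxymethyl group, and C9 is the terminal carbon, with one hydrogen.

The step drawn here, read from left to right, is a 1,3-dipolar cycloaddition of an azimine to an alkyne.

Which atoms of the two molecules meet? The two ends of the nitrogen chain meet the two carbons of the triple bond. N3-C4 forms, joining the nitrogen with the methyl group to the carbon with the methoxymethyl group. N8-C9 forms, joining the nitrogen with the trifluoroacetyl group to the terminal carbon. Two bonds form in all, each between a nitrogen and a carbon.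

What becomes of the bonds already present between the reacting atoms? N3-N7, drawn as a double bond in the azimine, drops to a single bond. C4-C9, drawn as a triple bond in the alkyne, drops to a double bond. N7-N8 is drawn as a single bond on both sides of the arrow.

What is new in the product? It has a five-membered ring made of three nitrogens in a row and two carbons, and it is drawn with no formal charges. Each ring nitrogen now bears three single bonds, and the one double bond of the ring lies between the two carbons.

Counted from the separated molecules; in this class two molecules meet at the saddle point; all at B3LYP-D3(BJ)/def2-SVP in the gas phase, the geometries and harmonic frequencies too. Added here is the change in zero-point energy, the energy that a molecule's vibrations keep even at absolute zero. 4.3 kcal/mol in electronic energy, 5.3 kcal/mol with zero-point energy: a correction of +1.0 kcal/mol. 338 reactions counted for the class: a median correction of +1.0 kcal/mol, four in five between +0.7 kcal/mol and +1.3 kcal/mol. Among these reactions a correction of +1.0 kcal/mol brought the electronic barrier to the one with zero-point energy, within a margin of 0.3 kcal/mol, in at least four cases in five. For this reaction the sum is 5.3 kcal/mol, the computed barrier 5.3 kcal/mol: a gap of 0.0 kcal/mol, inside the margin.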